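The reaction `CN(C)[c:2]1nc[cH:3][n:4][n:7]1.FC(F)(F)C[C:9]#[CH:8]>>CN(C)[c:2]1nc[cH:3][c:9](CC(F)(F)F)[cH:8]1.[N:4]#[N:7]` requires two new carbon-carbon bonds, C2-C8 and C3-C9, and the loss of two ring bonds, C2-N7 and N4-C3. Partner A is `CN(C)[c:2]1nc[cH:3][n:4][n:7]1`, which bears C2, C3, N4 and N7, and partner B is `[CH:8]#[C:9]CC(F)(F)F`, which bears C8 and C9. As drawn, from left to right, this step is a Diels-Alder reaction of a triazine or pyridazine with an alkyne in which dinitrogen leaves in the same kinetic step. From the saddle point the path followed at this level leads down to the aromatic ring and dinitrogen and passes the bicyclic adduct's geometry without stopping at a minimum.

Read from the drawing, partner A is a six-membered ring with three nitrogen atoms. C2 carries the dimethylamino group and is bonded to N7 and to the unlabelled ring nitrogen. C3 carries a hydrogen and is bonded to N4. N4 and N7 are neighbours, and the two of them leave as dinitrogen. Partner B is a terminal alkyne: C8 carries a hydrogen, and C9 carries a methylene group that ends in a trifluoromethyl group. C2 therefore bonds to the hydrogen-bearing end of the triple bond, and C3 to the substituted end. Three questions stand open. What shape do the four bonds take at the saddle point, which partner gives electrons, and what does the step cost?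

The saddle point shows C2-C8 at 2.23 Å and C3-C9 at 2.02 Å and C2-N7 at 1.40 Å and N4-C3 at 1.39 Å at the transition state. For comparison, the two ring bonds begin with C2-N7 measuring 1.36 Å at the reactant end of the path and N4-C3 measuring 1.33 Å. By bond order is meant the Wiberg bond order in the IAO basis, by charge the IAO charge, at B3LYP-D3(BJ)/def2-SVP. How far has each of the four bonds moved? On the forming side, C2-C8 has made 23% of its change in bond order at the transition state, and C3-C9 has made 31% of its change in bond order. On the breaking side, C2-N7 has made 12% of its change in bond order, and N4-C3 has made 18% of its change in bond order. As for the sequence along the path, along the path C3-C9 changes before C2-N7, and along the path N4-C3 lags behind C2-C8. Of the two ring bonds, along the path N4-C3 and C2-N7 change together. And where between reactant and product does the saddle point lie? On average the four forming and breaking bonds stand at 21% of their change in bond order at the transition state, and the transition state is early. The path runs in two stages through a single transition state, with no minimum between them.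

The setting, unless another is named: electronic energy, ωB97M-V/def2-TZVP//B3LYP-D3(BJ)/def2-SVP, the gas phase, with a barrier measured from the complex of the two partners. Which partner gives electrons? Among the frontier orbitals, the gap from the HOMO of partner A to the LUMO of partner B at B3LYP-D3(BJ)/def2-SVP, 6.5 eV, is larger than the gap from the HOMO of partner B to the LUMO of partner A at B3LYP-D3(BJ)/def2-SVP, 6.2 eV. The charges at the saddle point add that partner A has given up 0.03 e of charge at the transition state, and partner B has taken up 0.03 e of charge at the transition state. What does it cost to bend each partner into shape? The electronic distortion energy of partner B at B3LYP-D3(BJ)/def2-SVP in the gas phase, 16.6 kcal/mol, is smaller than that of partner A, 22.3 kcal/mol. Against that cost stands an electronic interaction energy of -14.3 kcal/mol between the two distorted partners at the transition state at B3LYP-D3(BJ)/def2-SVP in the gas phase.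

How high is the barrier itself? The calculation gives a 34.0 kcal/mol barrier in electronic energy above the complex of the two partners at ωB97M-V/def2-TZVP//B3LYP-D3(BJ)/def2-SVP in the gas phase. And where does the step end? The path closes with a reaction energy that comes to -93.2 kcal/mol in electronic energy between the minima at the two ends of the path at ωB97M-V/def2-TZVP//B3LYP-D3(BJ)/def2-SVP in the gas phase.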